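How do I read this step from its structures, and what margin do I keep when I carry its reaction energy over to a further step?

Start with the drawing and the groups at its reacting atoms: `[CH:8]#[N+:7][CH2-:5].C[C:3](C)=[N:6]CC#N>>C[C:3]1(C)[CH:8]=[N:7][CH2:5][N:6]1CC#N`. The step drawn here, read from left to right, is a 1,3-dipolar cycloaddition of a nitrile ylide to an imine.

The left side holds two molecules. In the ylide `[CH:8]#[N+:7][CH2-:5]`, C8 is a carbon with one hydrogen, C5 is a methylene end with the formal negative charge, and N7 stands between them with the formal positive charge. The imine `C[C:3](C)=[N:6]CC#N` has two methyl groups on C3, the carbon of its double bond, and a cyanomethyl group on N6, the nitrogen of that bond. The right side holds one molecule, `C[C:3]1(C)[CH:8]=[N:7][CH2:5][N:6]1CC#N`, built on a five-membered ring and carrying no formal charges. Two bonds are new there: C8-C3 joins the hydrogen-bearing end of the ylide to the carbon with the two methyl groups, and C5-N6 joins the methylene end to the nitrogen with the cyanomethyl group. No pair of atoms comes apart in the drawing. Among the old bonds the change is one of order: C3-N6 drops to a single bond, and the triple bond of the ylide becomes a double bond.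

Both reaction energies are taken between the separate, relaxed molecules of the two sides, the reactant side's energy being taken off the product side's; throughout this class two molecules become one; energies, geometries and harmonic frequencies alike come from B3LYP-D3(BJ)/def2-SVP, gas phase. This step's reaction energy: -60.6 kcal/mol in electronic energy, -54.3 kcal/mol with zero-point energy; the correction is +6.3 kcal/mol. Every vibration keeps some energy even at absolute zero, its zero-point energy; where two molecules join, part of their translation and rotation turns into new vibrations, which add to the product side's zero-point energy. Whatever the class, over 22,029 computed steps in which two molecules become one, the largest with 28 non-hydrogen atoms, the corrections have their median at +4.5 kcal/mol; +3.4 kcal/mol to +5.6 kcal/mol holds four in five; so a step of no known class is estimated by its electronic reaction energy plus 4.5 kcal/mol, with 1.1 kcal/mol as the margin. That count is mostly of cycloadditions, though, and a whole class of any kind can lie outside its margin. For the 45 steps counted in this class alone the correction has a median of +5.9 kcal/mol and spans +5.7 kcal/mol to +6.5 kcal/mol in four cases of five; this step's own correction lies inside that range. The class's rule gives a further step's reaction energy with zero-point energy as its electronic reaction energy plus 5.9 kcal/mol, give or take 0.6 kcal/mol (how far that range reaches from its median); what the margin covers is the correction's spread, not the error of a reaction energy. Worked on this step, the rule by the count of molecules gives -56.1 kcal/mol; computed: -54.3 kcal/mol; 1.8 kcal/mol apart, outside the count's margin of 1.1 kcal/mol. The class's rule, worked likewise: -60.6 kcal/mol plus 5.9 kcal/mol gives -54.7 kcal/mol, 0.4 kcal/mol from the computed -54.3 kcal/mol, inside the class's margin of 0.6 kcal/mol; here the class's rule comes nearer.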